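First look at the structures: `COc1ccc([C:1](=[O:3])[CH2:7][B:8](C)C)cc1>>COc1ccc([C:1]([O:3][B:8](C)C)=[CH2:7])cc1`. The forecaster thought of one thing at this sight: boron would leave C7 and settle on O3. As drawn, from left to right, this step is a 1,3-shift of boron from carbon to oxygen in an alpha-boryl ketone.

I read the drawing before going on. B8 carries two methyl groups. C1 carries the carbonyl oxygen O3, the methylene carbon C7 and a ring with a methoxy group in the para position. B8-O3 forms. B8-C7 breaks. C7-C1 rises to a double bond, and C1-O3 drops to a single bond.

Now I follow the forecaster's chain, one link at a time. The forecaster reasoned that boron would strongly prefer oxygen over carbon. It reasoned that the empty p orbital on boron could accept a lone pair of the carbonyl oxygen. The forecaster concluded that the product should lie well below the reactant. The forecaster inferred an early transition state from that, one resembling the reactant more than the enolate.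

Next link: the height of the climb. The methoxy group was thought to enrich the carbonyl oxygen and to ease the barrier. The two methyl groups should leave boron only moderately Lewis acidic, and that should keep the barrier from being very low. The forecaster assumed that the gas phase would offer no assistance. The forecaster guessed one value for the barrier on these grounds of its own.

Last link: the geometry. The forecaster pictured boron bound to both C7 and O3 at the saddle point. It expected B8-C7 to be moderately stretched there. It expected B8-O3 to be still long, since oxygen should only have begun to coordinate boron.

That is the whole forecast. I turn to the calculation now.

Energies are given in electronic energy at ωB97M-V/def2-TZVP//B3LYP-D3(BJ)/def2-SVP in the gas phase, unless something else is named, and a barrier is counted from the reactant at its lowest located minimum.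

I take the overall step at once. It comes with a reaction energy in electronic energy between the separate, relaxed molecules of the two sides at ωB97M-V/def2-TZVP//B3LYP-D3(BJ)/def2-SVP in the gas phase that comes to -14.8 kcal/mol.

Now the climb. The calculation arrives at a barrier of 7.5 kcal/mol in electronic energy above the reactant at its lowest located minimum at ωB97M-V/def2-TZVP//B3LYP-D3(BJ)/def2-SVP in the gas phase. The blind forecast of 14.0 kcal/mol for the barrier in electronic energy above the reactant at its lowest located minimum at ωB97M-V/def2-TZVP//B3LYP-D3(BJ)/def2-SVP in the gas phase came out 6.5 kcal/mol too high.

On to the bond that breaks. The path opens with a B8-C7 distance of 1.60 Å at the reactant end of the path, and the optimised saddle point has a B8-C7 distance of 1.93 Å at the transition state. The forecast of 1.85 Å for B8-C7 came out 0.08 Å too short, which counts as a hit.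

I move to the bond that forms. The product side comes with a B8-O3 distance of 1.37 Å at the product end of the path, and the saddle point has a B8-O3 distance of 1.55 Å at the transition state. The forecast of 1.95 Å for B8-O3 came out 0.40 Å too long.

One question remains: the look of the saddle point. The bond orders are of Wiberg's kind, in the IAO basis and the charges are IAO charges, at B3LYP-D3(BJ)/def2-SVP.

I check the atoms on the oxygen side and the boron side. The path opens with O3 with a charge of -0.42 e at the reactant end of the path and reaches O3 with a charge of -0.38 e at the transition state. For boron, I find B8 with a charge of 0.37 e at the reactant end of the path and then B8 with a charge of 0.34 e at the transition state.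

Now the bonds themselves. The saddle point has a B8-O3 bond order of 0.74 and a B8-C7 bond order of 0.52. B8-O3 stands at 60% of its change in bond order, and B8-C7 stands at 46% of its change in bond order. Around C1, the same structure has a C7-C1 bond order of 1.32 and a C1-O3 bond order of 1.27. The two forming and breaking bonds have made 53% of their change in bond order on average. The blind forecast that the transition state would be early does not hold: the transition state is central.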